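`COc1ccc([C@H:8]([CH:4]=[CH2:5])[S:6][C:1]#[N:9])cc1>>COc1ccc(/[CH:8]=[CH:4]\[CH2:5][N:9]=[C:1]=[S:6])cc1`

`C1CCC([C@@H:8]([CH:4]=[CH2:5])[S:6][C:1]#[N:9])C1>>C1CCC(/[CH:8]=[CH:4]\[CH2:5][N:9]=[C:1]=[S:6])C1`

The pair shown is made of two reactions of a single class: from left to right as drawn, a [3,3]-sigmatropic rearrangement of an allylic cyanate or thiocyanate to an isocyanate or isothiocyanate each time.

One thing differs between the two structures: the group on C8, a 4-methoxyphenyl ring in the 4-methoxyphenyl member and a cyclopentyl ring in the cyclopentyl member. Left-hand side, both members: C8 carries that group, one hydrogen, the sulfur S6 and the alkene carbon C4. C4 is double-bonded to the terminal methylene carbon C5, and S6 is bonded to the cyano group, where C1 is triple-bonded to N9. Right-hand side, both members: an isothiocyanate, with N9, C1 and S6 in a row joined by two double bonds, N9 bonded to C5, and a new alkene between C8 and C4. Bond changes, told once: N9-C5 forms and S6-C8 breaks. C1-S6 rises to a double bond, C8-C4 rises to a double bond, and C4-C5 drops to a single bond. N9-C1 is triple on the left-hand side and double on the right-hand side. Where the changed group stands: on the left-hand side directly on C8, an atom of the breaking bond S6-C8. On the right-hand side it is on C8 again, now an end of the double bond C8-C4, with C4 between C8 and C5.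

Both reaction energies are defined alike: the difference between the reactant and the product, each at its lowest located minimum, with the left-hand side subtracted; in the solvent model no structure is relaxed again: reactants and products stand as optimised in the gas phase; the reaction energies compared are electronic ones, from the single level B3LYP-D3(BJ)/def2-SVP; which member has the lower, that is the more negative, reaction energy is said only for differences above 1.0 kcal/mol.

The reaction energies in the gas phase are -14.3 kcal/mol (the 4-methoxyphenyl member) and -11.7 kcal/mol (the cyclopentyl member); the two differ by 2.6 kcal/mol, with the 4-methoxyphenyl member the lower.

In a conductor-like polarizable continuum model of acetonitrile the reaction energy of the 4-methoxyphenyl member is -13.0 kcal/mol and that of the cyclopentyl member -9.4 kcal/mol: the 4-methoxyphenyl member is lower in reaction energy by 3.6 kcal/mol.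

On paper, the cyclopentyl member's reaction forwards and the 4-methoxyphenyl member's backwards add up to an exchange, whose energy is the cyclopentyl member's reaction energy less the 4-methoxyphenyl member's.

Putting the conductor-like model of acetonitrile in place of the gas phase shifts the 4-methoxyphenyl member's reaction energy by +1.3 kcal/mol and the cyclopentyl member's by +2.3 kcal/mol: the difference goes from +2.6 kcal/mol to +3.6 kcal/mol, a change of 1.0 kcal/mol.

The count for this class covers 205 pairs built from 147 reactions: this change of medium shifts a reaction energy by 2.8 kcal/mol and the difference within a pair by 0.5 kcal/mol, median sizes; in eight pairs out of ten the difference changes by at most 1.0 kcal/mol; a lower member can be named in the gas phase in 151 pairs: in the conductor-like model of acetonitrile the same member is lower in 136, the other in none, and the call is too close in 15; this pair is part of that count.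

Given a further pair from this class, take the difference as it stands in the gas phase and use that value in the conductor-like model of acetonitrile: eight pairs out of ten stay within 1.0 kcal/mol; of the 151 ranked pairs the ranking survives in 136; the 0.5 kcal/mol of a difference compares with 2.8 kcal/mol for a reaction energy on its own: at least double; what is measured is the change of medium, not the error of the continuum model.

Carried over unchanged, this pair's difference would be off by 1.0 kcal/mol, within the 1.0 kcal/mol allowed; and the 4-methoxyphenyl member keeps the lower reaction energy from the gas phase to the conductor-like model of acetonitrile.

How often such an estimate holds was counted on some computed cases of the class; for further cases it may hold less often.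

The gas-phase reaction energies are better taken from ωB97M-V/def2-TZVP, which on the same geometries gives -5.2 kcal/mol for the 4-methoxyphenyl member and -3.2 kcal/mol for the cyclopentyl member.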